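Both reactions start from the same nitrone, `[CH2:7]=[N+:2]([O-:5])c1ccccc1`, in which C7 is doubly bonded to N2, N2 carries a phenyl group and a positive formal charge, and O5 carries a negative formal charge. Its partner is a monosubstituted alkene: `C=CC(=O)C(F)(F)F` in one case, `C=CC1CC1` in the other. One reaction as drawn is `c1ccc([N+:2](=[CH2:7])[O-:5])cc1.O=C(C(F)(F)F)[CH:6]=[CH2:1]>>O=C(C(F)(F)F)[C@H:6]1[O:5][N:2](c2ccccc2)[CH2:7][CH2:1]1`; the other is `c1ccc([N+:2](=[CH2:7])[O-:5])cc1.C1CC1[CH:6]=[CH2:1]>>c1ccc([N:2]2[CH2:7][CH2:1][C@@H:6](C3CC3)[O:5]2)cc1`. In each alkene C1 is a methylene end, and C6 bears the one group that varies, trifluoroacetyl in one member and cyclopropyl in the other. Two bonds form, C7-C1 and O5-C6, and a ring of five atoms closes through C1, C6, O5, N2 and C7. The change thus sits directly on a reacting atom: C6 is the carbon that receives O5, and C1, the carbon that receives C7, stands next to it.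

Two questions are open. What does exchanging the group on C6 do to the barrier? And at the transition state, does the response appear in the bond at C6, in the bond at C1, or in both?

The setting, unless another is named: electronic energy, ωB97M-V/def2-TZVP//B3LYP-D3(BJ)/def2-SVP, the gas phase, with a barrier measured from the separated molecules. Each member's transition state is the endo one; the exo paths are not compared here. On the barrier itself, going from the cyclopropyl member to the trifluoroacetyl member lowers the barrier in electronic energy above the separated molecules at ωB97M-V/def2-TZVP//B3LYP-D3(BJ)/def2-SVP in the gas phase by 8.1 kcal/mol, from 9.9 kcal/mol to 1.8 kcal/mol.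

Now to the two transition states. Bond orders are Wiberg bond orders in the IAO basis, at B3LYP-D3(BJ)/def2-SVP. The varied group stands on C6. The bond to take up now is therefore the one that C6 is making, O5-C6. In the optimised structures, O5-C6 at the transition state of the cyclopropyl member, 2.29 Å, is shorter than that bond at the transition state of the trifluoroacetyl member, 2.42 Å. In terms of bond order, the share of its change in bond order that O5-C6 has made at the transition state of the cyclopropyl member, 28%, is larger than that at the transition state of the trifluoroacetyl member, 18%.

The other new bond joins C7 to C1, at the alkene carbon that bears no group. Here C7-C1 at the transition state of the cyclopropyl member, 2.17 Å, is longer than that bond at the transition state of the trifluoroacetyl member, 2.08 Å. By bond order, the share of its change in bond order that C7-C1 has made at the transition state of the cyclopropyl member, 39%, and that at the transition state of the trifluoroacetyl member, 43%, are about the same.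

Within the trifluoroacetyl member the two new bonds can be set against each other: at the transition state of the trifluoroacetyl member, O5-C6 is less advanced than C7-C1. As for the place of the saddle point on the path, the transition state is early in both members.

There remains the end of the step. Each product holds the same ring, with the varied group on C6 beside O5. In the calculation, the reaction energy in electronic energy between the separate, relaxed molecules of the two sides at ωB97M-V/def2-TZVP//B3LYP-D3(BJ)/def2-SVP in the gas phase for the cyclopropyl member, -39.8 kcal/mol, is lower than that for the trifluoroacetyl member, -35.1 kcal/mol.

A second comparison of the two barriers stands beside the one above: the barrier in electronic energy above the separated molecules at B3LYP-D3(BJ)/def2-SVP in the gas phase for the cyclopropyl member, 3.7 kcal/mol, is higher than that for the trifluoroacetyl member, -7.0 kcal/mol.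

Does the O5-C6 distance at the transition state go along with the barrier in this pair?

In this pair the lower barrier in electronic energy above the separated molecules at ωB97M-V/def2-TZVP//B3LYP-D3(BJ)/def2-SVP in the gas phase goes with the longer O5-C6 distance at the transition state.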